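The reactant end of the path holds two molecules, and every bond in them stands as drawn. The reaction, with labels on the reacting atoms, is `CC(C)/[CH:9]=[S+:4]/[O-:2].CC[C:8](C)=[CH2:5]>>CC[C@@:8]1(C)[O:2][S:4][C@@H:9](C(C)C)[CH2:5]1`. As drawn, from left to right, this step is a 1,3-dipolar cycloaddition of a sulfine (a thiocarbonyl oxide) to an alkene.

Read the left side atom by atom. In the first molecule S4 carries the formal positive charge. It is joined by a double bond to C9 and by a single bond to O2, which carries the formal negative charge. C9 holds one hydrogen and an isopropyl group. In the second molecule C8 and C5 share a double bond. C5 is a methylene end, and C8 bears a methyl group and an ethyl group.

On the right side the two molecules have become one ring of five atoms, and the formal charges are gone. Read around the ring: O2, S4, C9, C5, C8, and back to O2. Two bonds form, C9-C5 and O2-C8. C5-C8 drops to a single bond. C9-S4 drops to a single bond. The isopropyl group stays on C9, and the methyl and ethyl groups stay on C8.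

Two conventions are needed to follow these atoms along the path. Unless something else is named, an energy here is an electronic energy at B3LYP-D3(BJ)/def2-SVP in the gas phase, and a barrier is counted from the complex of the two partners. Bond orders are Wiberg bond orders in the IAO basis and charges are IAO charges.

The saddle point between the two ends is the first thing to place. Where does the transition state lie? The transition state lies at 43% of the stretch of the path in which the bonds change.

How far have the bond changes come there? Judged by how far the bond changes have come at the transition state, 32% on average (under 40% early, over 60% late), the transition state is early; the per cent of the stretch says where it lies on the way, which is another measure. Along the path the bonds change in one stage.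

How high does the transition state stand? The climb to it comes out as a barrier of 13.9 kcal/mol in electronic energy above the complex of the two partners at B3LYP-D3(BJ)/def2-SVP in the gas phase. The same transition state carries a barrier of 21.0 kcal/mol in electronic energy above the complex of the two partners at ωB97M-V/def2-TZVP//B3LYP-D3(BJ)/def2-SVP in the gas phase.

The new bonds are the next thing to ask about. What do C9-C5 and O2-C8 look like beyond the transition state? 51% into the stretch of the path in which the bonds change, the electronic energy at B3LYP-D3(BJ)/def2-SVP in the gas phase stands at 13.0 kcal/mol above the complex of the two partners; C9-C5 is 2.08 Å long (bond order 0.53), O2-C8 is 2.25 Å long (0.32).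

The atoms to read at the next point are the same four: C9, C5, O2 and C8. 97% into that stretch the energy stands at -25.9 kcal/mol; C9-C5 is 1.58 Å long (bond order 0.98), O2-C8 is 1.66 Å long (0.81).

At 97% of that stretch the path is not yet at its end: the energy there lies 11.2 kcal/mol above the minimum at the product end of the path. The calculation gives a reaction energy of -37.1 kcal/mol in electronic energy between the minima at the two ends of the path at B3LYP-D3(BJ)/def2-SVP in the gas phase. The def2-SVP basis is too small for the bonds of oxidised sulfur. This step's reaction energy is better taken from ωB97M-V/def2-TZVP, which on the same geometries gives -32.2 kcal/mol.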